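Take the bonds that have to be made and broken in this reaction, `CC(C)C[CH2:5][C:3](=O)[CH:8]=[N+:9]=[N-:1]>>CC(C)C[CH2:5][CH:8]=[C:3]=O.[N:9]#[N:1]`: C5-C8 forms, C5-C3 breaks and C8-N9 breaks. As drawn, from left to right, this step is a Wolff rearrangement. What is the reactant? You are looking at a diazo ketone, `CC(C)C[CH2:5][C:3](=O)[CH:8]=[N+:9]=[N-:1]`. C3 carries the carbonyl oxygen and is bonded to C5 on one side and to C8 on the other. C8 carries one hydrogen and the diazo group, in which N9 bears the formal plus charge and N1 the formal minus charge. C5 is a methylene carbon, and its chain runs on through a further methylene to a carbon bearing two methyl groups. What happens at these atoms? N9 and N1 leave as dinitrogen, `[N:9]#[N:1]`. N9-N1 is drawn double in the reactant and triple in dinitrogen. C5 passes from C3 to C8. C3-C8 rises to a double bond. What do you get? A ketene, `CC(C)C[CH2:5][CH:8]=[C:3]=O`, in which C3 has double bonds to oxygen and to C8, and C8 carries C5 and one hydrogen. Every barrier here is an electronic energy at B3LYP-D3(BJ)/def2-SVP; each barrier stands above the reactant at its lowest located minimum; no structure was relaxed in a solvent model: each such model acts on the gas-phase geometries as they are. For this step the calculation gives a barrier of 42.7 kcal/mol in a conductor-like polarizable continuum model of acetonitrile and of 43.0 kcal/mol in the SMD (solvation model based on density) continuum model of acetonitrile, a shift of +0.3 kcal/mol with the change of model. With 110 steps of this class counted, the shift of the barrier has +0.6 kcal/mol as its median and +0.3 kcal/mol to +0.8 kcal/mol as the span of eight in ten; this step is one of the counted; it lies at the lower edge of that span. When a further step of the class is taken up, add 0.6 kcal/mol to the value in the conductor-like model of acetonitrile, and the result estimates that step's barrier in the SMD model of acetonitrile, the margin being 0.3 kcal/mol, the farthest that the span runs from its median; the margin speaks of the shift alone and leaves open whether either model is right. Carried out on this step, the rule gives 42.7 kcal/mol plus 0.6 kcal/mol, that is 43.3 kcal/mol, beside 43.0 kcal/mol computed in the SMD model of acetonitrile; the gap, 0.3 kcal/mol, lies inside the margin; with nothing added the gap would be the same, 0.3 kcal/mol. On the same geometries the more reliable ωB97M-V/def2-TZVP puts this step's gas-phase barrier 8.9 kcal/mol lower than B3LYP-D3(BJ)/def2-SVP does.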